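`C(CCCCC#N)#CC#CC#CCCCCC[CH:8]=[O:9].[CH:4](=[CH:7]/C)/[N:3]1CCC[C@H]1[C:5]([OH:11])=O`

At the transition state, does H11 sit closer to the acid oxygen O11 or to the aldehyde oxygen O9?

The step as drawn: `C(CCCCC#N)#CC#CC#CCCCCC[CH:8]=[O:9].[CH:4](=[CH:7]/C)/[N:3]1CCC[C@H]1[C:5]([OH:11])=O>>C[C@H:7]([C@@H:8]([OH:9])CCCCCC#CC#CC#CCCCCC#N)/[CH:4]=[N+:3]1/[C@@H](CCC1)[C:5]([O-:11])=O`

The change drawn is an addition of a proline enamine to an aldehyde.

Reading the structures for my own notes: C8 is the aldehyde carbon of the substrate. It carries O9, one hydrogen and a carbon chain with three carbon-carbon triple bonds and a terminal cyano group. C7 is the enamine carbon that carries the methyl group. It is double-bonded to C4, and C4 is bonded to N3, the nitrogen of a five-membered ring. The ring carbon next to N3 carries the acid group, with C5 as its carbon and O11 as the oxygen holding H11.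

Two bonds form, C8-C7 and O9-H11, and H11-O11 breaks. C4-C7 and C8-O9 each drop to a single bond, and N3-C4 becomes double. As drawn, the product has a formal positive charge on N3 and a formal negative charge on O11.

How long is C8-C7 in the transition state? The computed structure has C8-C7 measuring 1.98 Å in the transition state, set beside C8-C7 of length 1.57 Å at the product end of the path.

Now H11. Here O9-H11 in the transition state, 1.37 Å, is longer than H11-O11, 1.08 Å. For comparison, the calculation returns H11-O11 at 0.98 Å in the path's first minimum, and also O9-H11 at 0.99 Å at the path's end.

For these notes, GFN2-xTB gave the Wiberg bond orders. The saddle point has a bond order of 0.42 for C8-C7 at the saddle, with a bond order of 0.25 for O9-H11 and a bond order of 0.59 for H11-O11.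

What about the enamine's carbon-carbon double bond, its carbon-nitrogen bond and the aldehyde's carbon-oxygen bond? The same structure has a bond order of 1.37 for C4-C7, a bond order of 1.41 for N3-C4 and a bond order of 1.42 for C8-O9.

How high is the climb, and where does the step end? The scale is gas-phase electronic energy, from the partners' complex, unless said otherwise.

OrbMol v2 (a neural network potential) supplied the energies and coordinates.

The computation shows a barrier of 16.6 kcal/mol. For the whole step there is a reaction energy that comes to 0.4 kcal/mol from the first minimum to the last. The path started from a single starting conformer. The potential was fitted to ωB97M-V/def2-TZVPD. To match DFT on similar steps, the energy of the saddle point was lowered by three tenths of a kcal/mol.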